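What sits around the reacting atoms in `c1cc(Cl)ccc1[C@H]1N=C(OC1)c1[c:1](c(CC)nn1C)[Cl:2].c1[c:8](cccc1)[O-:6]>>c1c([C@@H]2COC(c3[c:1](c(CC)nn3C)[O:6][c:8]3ccccc3)=N2)ccc(c1)Cl.[Cl-:2]`? The aromatic ring of the substrate is five-membered and holds two adjacent nitrogens, one of them bearing a methyl group. In the substrate, C1 bears Cl2. One ring neighbour of C1 carries an ethyl group, and the other carries a second ring, joined through its carbon between nitrogen and oxygen. That second ring also holds a stereocentre with a chlorophenyl group on it. The phenoxide brings O6, with the negative charge, bonded to C8. Between the two sides of the drawing, C1-O6 forms and C1-Cl2 breaks, and chloride is set loose. The change drawn is an attack of an anionic nucleophile at a halogen-bearing aromatic carbon.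

How high is the barrier of this step? Before any number can mean something, two things have to be known. Which kind of energy is quoted, and from which zero? The saddle point is one structure; what can differ is the accounting. For what comes next, the measure is gas-phase electronic energy, from the isolated molecules, except where stated. The source of both geometries and energies is a neural network potential named OrbMol v2.

The bare number comes first: the calculation puts this step at a 6.5 kcal/mol barrier, in electronic energy, above the separated molecules. Is that number enough for a sceptic? The next kind of energy on hand is free energy, with its low modes treated after Grimme. In that treatment each vibration's entropy lies between that of a harmonic oscillator and that of a free rotor, the softer the vibration the closer to the rotor, while zero-point energy and enthalpy stay harmonic. Treated this way, the step has a 19.7 kcal/mol barrier, in free energy (1 atm, 298 K, Grimme's treatment of low modes), above the separated molecules. As a shift, the barrier counted from the separate molecules climbs by 13.2 kcal/mol as free energy takes the place of electronic energy. A single starting conformer lies behind the barrier.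

What about the zero? Two partners offer two of them: the molecules apart, or the pair that they form. For the pair, the step shows a 26.7 kcal/mol barrier, in electronic energy, above the complex of the two partners. From the two partners' complex the electronic barrier is 20.2 kcal/mol higher than from the separated molecules. In free energy the same question has its own answer, a 26.1 kcal/mol barrier, in free energy, above the partners' complex.

One question remains: where does the step go? This step has a -22.4 kcal/mol reaction energy, in electronic energy, between the minima at either end, the products lying together as one complex (a count from the complex of the reactants, not from the isolated molecules). The potential was fitted to ωB97M-V in def2-TZVPD. The energy of the saddle point was lowered by three tenths of a kcal/mol, a correction fitted to DFT on steps of this kind.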